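`CC[N:1]=[N+:7]=[N-:6].C[C:4](C=O)=[CH2:2]`

Question: in the ring of atoms N1, N7, N6, C2 and C4 of the step `CC[N:1]=[N+:7]=[N-:6].C[C:4](C=O)=[CH2:2]>>CC[N:1]1[N:7]=[N:6][CH2:2][C@@:4]1(C)C=O`, which bonds change, and what correction does the step's reaction energy take?

The step drawn here, read from left to right, is a 1,3-dipolar cycloaddition of an azide to an alkene.

Answer: The ring in which the bonds change is built from three nitrogens of one molecule and two carbons of the other. On the left stands ethyl azide, `CC[N:1]=[N+:7]=[N-:6]`, an open chain of nitrogens: N1 carries the ethyl group, N7 in the middle carries the formal positive charge, and N6 at the end carries the formal negative charge. Its partner, `C[C:4](C=O)=[CH2:2]`, is an alkene in which a terminal methylene carbon, C2, is double-bonded to C4, and C4 carries a methyl group and an aldehyde group. On the right stands one molecule, `CC[N:1]1[N:7]=[N:6][CH2:2][C@@:4]1(C)C=O`, a five-membered triazoline ring. Two bonds are new: N1-C4 forms between the ethyl-bearing nitrogen and the substituted alkene carbon, and N6-C2 forms between the end nitrogen and the methylene carbon. N1-N7 drops to a single bond, and C4-C2 drops to a single bond. The formal charges on N7 and N6 are gone from the drawing. C4 is drawn as a stereocentre in the product, with one configuration.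

The class is one in which two molecules become one; both reaction energies are differences between the separate, relaxed molecules of the two sides, product side less reactant side; a single level serves throughout, B3LYP-D3(BJ)/def2-SVP in the gas phase, for geometries and harmonic frequencies too. A correction of +3.9 kcal/mol leads from this step's reaction energy of -24.2 kcal/mol in electronic energy to -20.3 kcal/mol with zero-point energy. Zero-point energy is what vibrations hold even at absolute zero; one molecule made from two has more vibrations than the two had together. Taking every class together, over 22,029 computed steps in which two molecules become one, none larger than 28 non-hydrogen atoms, the middle one of the corrections is +4.5 kcal/mol; four in five stay between +3.4 kcal/mol and +5.6 kcal/mol; without a class to go by, the estimate is the electronic reaction energy plus 4.5 kcal/mol, give or take 1.1 kcal/mol. That count is mostly of cycloadditions, though, and a whole class of any kind can lie outside its margin. For the 636 steps counted in this class alone the correction has a median of +4.0 kcal/mol and spans +3.6 kcal/mol to +4.5 kcal/mol in four cases of five; the step told here stands inside that range. The class's rule gives a further step's reaction energy with zero-point energy as its electronic reaction energy plus 4.0 kcal/mol, give or take 0.5 kcal/mol, that range's farthest reach from its median; such a margin covers the correction alone and says nothing of how accurate either reaction energy is. On this step, by the count of molecules alone, -24.2 kcal/mol plus 4.5 kcal/mol gives -19.7 kcal/mol, 0.6 kcal/mol from the computed -20.3 kcal/mol: inside the count's margin of 1.1 kcal/mol. The class's rule on this step: -24.2 kcal/mol plus 4.0 kcal/mol gives -20.2 kcal/mol, 0.1 kcal/mol from the computed -20.3 kcal/mol, inside the class's margin of 0.5 kcal/mol; of the two the class's rule lands nearer.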